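Start with what sits on the reacting carbons. In `CC=[C:2]=[O:6]`, methylketene, C2 is the ketene carbon that holds O6, and the unlabelled carbon on the other side of its double bond carries a methyl group and a hydrogen. In `CC(C)(C)[CH:7]=[C:9]=O`, tert-butylketene, C9 is the ketene carbon that holds the oxygen, and C7, joined to it by a double bond, carries a tert-butyl group and a hydrogen. So the tert-butyl group stands directly on a reacting atom, while the methyl group stands one atom away from C2. Each molecule is a short chain of carbon, carbon and oxygen joined by two double bonds, and neither carries a charge.

The whole change reads `CC=[C:2]=[O:6].CC(C)(C)[CH:7]=[C:9]=O>>C/C=[C:2]1\[O:6][C:9](=O)[C@H:7]1C(C)(C)C`. The two molecules join at two places. C7-C2 forms, tying the carbon that bears the tert-butyl group to the ketene carbon of methylketene. C9-O6 forms, tying the ketene carbon of tert-butylketene to the oxygen of methylketene. C7-C9 drops to a single bond, and C2-O6 drops to a single bond.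

The product is `C/C=[C:2]1\[O:6][C:9](=O)[C@H:7]1C(C)(C)C`. It holds a four-membered ring of three carbons and one oxygen. Going round that ring from C2, the atoms are O6, C9 and C7, and then C2 again. C9 keeps its own oxygen as a carbonyl group outside the ring, and O6 is the ring oxygen. The tert-butyl group stays on C7, which also keeps its hydrogen and is a stereocentre as drawn. The methyl group stays on the unlabelled carbon, which is still double-bonded to C2 and now lies outside the ring, so C2 carries an ethylidene group.

35 reactions that we have computed ourselves make up a card of this reaction's class: each, as drawn, a [2+2] cycloaddition of two ketenes to a 4-alkylidene beta-lactone (the diketene type), each with a path that joins its two ends; all of them pair two monosubstituted ketenes, have an acceptor group, an alkyl group or a group bound through O, N, S or Se as their varied group, and have 11 to 14 non-hydrogen atoms in all. The level is ωB97M-V/def2-TZVP//B3LYP-D3(BJ)/def2-SVP in the gas phase, the energies are electronic, and a barrier counts from the separated molecules. Eight of ten barriers of the card lie between 11.2 kcal/mol and 25.5 kcal/mol; the median is 18.5 kcal/mol. Tried on its own members, each left out in turn, the median of the others misses the calculated barrier by 4.8 kcal/mol on the mean; 26% of these estimates lie within two kcal/mol. For this reaction the estimate, the median of the other members, is 18.4 kcal/mol. The barrier from the calculation itself is 19.2 kcal/mol. This barrier lies inside the span in which eight of ten of the card's barriers lie. The estimate came out 0.8 kcal/mol too low, a miss smaller than the card's mean error of 4.8 kcal/mol. At the saddle point, for C7-C2 the card's middle eight tenths run from 1.63 Å to 1.89 Å, the card's estimate is 1.71 Å, the calculated length 1.76 Å; for C9-O6 the card's middle eight tenths run from 2.35 Å to 2.48 Å, the card's estimate is 2.41 Å, the calculated length 2.41 Å. Judged by how far the bond changes have come, the transition state is early.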